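Student: How high is the barrier of this step, and how does the number move with the level of theory?

Tutor: Let us begin with the structures. The first reactant, `[H]/N=[C:3]1\C(N)[N:5]1[NH2:9]`, is a three-membered ring made of C3, N5 and a carbon that carries an amino group. C3 bears an exocyclic imine nitrogen. N5 bears the amino nitrogen N9, and H9 is one of the hydrogens on N9. The other reactant is ethene, `[CH2:7]=[CH2:2]`, with two methylene ends, C2 and C7.

Now the product, `[H]/N=[C:3](\C(N)/[N:5]=[N:9]/[H])[CH2:2][CH3:7]`. C3 holds an ethyl group, and the small ring is open. Reading the bonds one by one: C2-C3 forms, C7-H9 forms, N9-H9 breaks and C3-N5 breaks. N5-N9 rises to a double bond, and C2-C7 drops to a single bond. At the saddle point the reacting atoms C2, C3, N5, N9, H9 and C7 form a ring of six atoms.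

Two questions are open. How high does the saddle point lie above the two reactants? By how much does that height move when the level changes?

Before any energy, a convention: what follows is electronic energy at B3LYP-D3(BJ)/def2-SVP in the gas phase wherever nothing else is named, with each barrier counted from the separated molecules.

For the heights, with the saddle point and the minima on both sides kept as optimised at B3LYP-D3(BJ)/def2-SVP, the barrier in electronic energy above the separated molecules in the gas phase comes to 38.7 kcal/mol at B3LYP-D3(BJ)/def2-SVP, 44.7 kcal/mol at B3LYP/def2-SVP and 49.4 kcal/mol at ωB97M-V/def2-TZVP.

Then the shifts against the level of the geometries. Taking the related level to start, going from B3LYP-D3(BJ)/def2-SVP to B3LYP/def2-SVP//B3LYP-D3(BJ)/def2-SVP, in electronic energy in the gas phase, raises the barrier, counted from the separated molecules, by 6.0 kcal/mol. As for the remaining level, going from B3LYP-D3(BJ)/def2-SVP to ωB97M-V/def2-TZVP//B3LYP-D3(BJ)/def2-SVP, in electronic energy in the gas phase, raises the barrier, counted from the separated molecules, by 10.7 kcal/mol.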